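In `[CH2:1]=[S+:5][O-:4].C/[CH:6]=[CH:9]\c1cccnc1>>C[C@H:6]1[O:4][S:5][CH2:1][C@H:9]1c1cccnc1`, the alkene carbon C6 carries a methyl group and the alkene carbon C9 carries a pyridine ring, attached through a ring carbon separated from the ring nitrogen by one ring carbon; the two groups stand cis across the double bond as drawn. As drawn, from left to right, this step is a 1,3-dipolar cycloaddition of a sulfine (a thiocarbonyl oxide) to an alkene. The sulfine is a three-atom chain: the methylene carbon C1 is double-bonded to S5, which has a formal positive charge, and S5 carries O4, which has a formal negative charge. C1 and O4 are the ends of that chain, and each bonds to one alkene carbon: C1-C9 forms and O4-C6 forms. C1-S5 drops to a single bond, and C9-C6 drops to a single bond. The product contains a five-membered ring closed by these two new bonds, and its drawing has no formal charges; C6 now bears the methyl group and O4, and C9 bears the pyridine ring and C1. Both barriers count from the separated molecules, at B3LYP-D3(BJ)/def2-SVP in the gas phase, with geometries and harmonic frequencies of that level; in this class two molecules meet at the saddle point. Vibrations keep half a quantum each even at absolute zero: the zero-point energy; its change on the way to the saddle point goes into the barrier. For this step the calculation gives 8.9 kcal/mol in electronic energy and 10.4 kcal/mol with zero-point energy: its correction is +1.5 kcal/mol. Counted over 491 of the class's steps, the correction has a median of +1.5 kcal/mol; the middle four fifths reach from +1.3 kcal/mol to +1.8 kcal/mol; the step told here lies inside that range. On a further step of the class add 1.5 kcal/mol to the electronic barrier and keep a margin of 0.3 kcal/mol: that held in at least four of five counted steps. For this step the sum is 10.4 kcal/mol, the computed barrier 10.4 kcal/mol: a gap of 0.0 kcal/mol, inside the margin. Oxidised sulfur needs a larger basis than def2-SVP. B3LYP-D3(BJ)/def2-SVP puts this step's electronic barrier too low: on the same geometries ωB97M-V/def2-TZVP gives 19.9 kcal/mol.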